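What sits on the reacting atoms in `FC(F)(F)[N+:3](=[O:1])[O-:2].CO[CH:9]=[CH2:6]>>CO[C@H:9]1[O:2][N:3](C(F)(F)F)[O:1][CH2:6]1`? In the first partner, N3 carries the trifluoromethyl group and the two oxygens O1 and O2. N3 is drawn with a formal plus charge, O1 with a double bond to N3, and O2 with a single bond to N3 and a formal minus charge. In the second partner, C9 carries a methoxy group and a hydrogen, and C6 is the methylene end of the C6-C9 double bond. The two carbons differ in one plain way: C9 bears an oxygen substituent and C6 bears none.

Which bonds must change on the way to the product? The product `CO[C@@H:9]1[CH2:6][O:1][N:3](C(F)(F)F)[O:2]1` links O1 to C6 and O2 to C9. Two bonds form, O1-C6 and O2-C9. O1-N3 drops to a single bond, and C6-C9 drops to a single bond. N3 keeps the trifluoromethyl group, and neither N3 nor O2 has a formal charge in the product.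

What does the product look like around the new bonds? It holds a five-membered ring that runs from C9 through O2, N3, O1 and C6 and back to C9. N3 stands between the two ring oxygens. The methoxy group stays outside the ring on C9, which now holds four different substituents: a hydrogen, the methoxy oxygen, O2 and C6.

How do the two molecules get there? Both new bonds belong to the same step, which passes through one saddle point. At that saddle point the reacting atoms form a ring of five atoms, and its shape is endo.

How high is the barrier of this step?

No structure was relaxed in a solvent: each number there rests on single points at the gas-phase geometries and is set against the gas phase; energies are electronic, at B3LYP-D3(BJ)/def2-SVP, the barrier counted from the complex of the two partners; 0.5 kcal/mol or less counts as about the same. For this saddle point the calculation finds a barrier of 20.6 kcal/mol in the gas phase.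

Acetonitrile lowers the barrier by 0.7 kcal/mol in the conductor-like model and lowers it by 1.1 kcal/mol in SMD. Toluene lowers the barrier by 0.3 kcal/mol in the conductor-like model and lowers it by 0.4 kcal/mol in SMD: both count as about the same as in the gas phase. Between the two solvents in the conductor-like model the barrier differs by 0.4 kcal/mol, which counts as about the same.

By charge is meant the IAO charge. The labelled atoms are O1, O2 and N3 of the nitro group and C6 and C9 of the double bond, and at them O1-C6 and O2-C9 form and O1-N3 and C6-C9 drop to single bonds. At the transition state the labelled atoms bear 0.26 e less charge, signs aside, than at the reactant end of the path. Take 100 steps computed alike whose labelled atoms bear over 0.10 e less charge, signs aside, at the transition state: acetonitrile in the conductor-like model lowers the barrier in 31 of them, leaves it about the same in 36 and raises it in 33; this step is among the 31 with the lower barrier; in SMD acetonitrile lowers this step's barrier.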